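How high is the barrier to turning the acetyl group on this ring nitrogen? The drawing gives the molecule: `C(CNC(n1c2[CH2:1][N:5]([C:6]([CH3:4])=[O:2])[CH2:3]Cc2oc1=O)=O)CCc1ccccc1`. Coordinates and energies are those of OrbMol v2, which is a neural network potential. A six-membered ring holds N5 between the methylene carbons C1 and C3, and a five-membered ring is fused to it. That fused ring contains an oxygen, a nitrogen and a carbonyl group, and its nitrogen carries a urea carbonyl bearing a chain that ends in a phenyl ring. N5 bears the acetyl group, made up of C6, the carbonyl oxygen O2 and the methyl carbon C4. What happens here is a turn around the carbon-nitrogen bond in a tertiary amide. The ring neighbours of N5 differ in what lies beyond them: C1 is attached to a carbon of the fused ring, whereas C3 is attached to a further methylene group. Which of these ring carbons faces O2 at each end of the turn? What shape does N5 take on the way, and how do the bonds at C6 respond? How far apart in energy do the two minima lie? At the outset C3 stands on the side of O2, and at the finish C1 does. The torsion O2-C6-N5-C3 reads 62° at the top, against about 5° at the outset and about -175° at the finish; the torsion angle O2-C6-N5-C1 reads -62° at the top, against about 165° at the outset and about -5° at the finish. At the top both groups on N5 lean toward O2, one on each face of the carbonyl plane. C6-N5 goes from 1.37 Å through 1.45 Å at the top to 1.37 Å. C6-O2 runs from 1.22 Å through 1.20 Å at the top to 1.22 Å; C6-C4 is 1.51 Å at the outset, 1.50 Å at the top and 1.51 Å at the finish. The angle sum at N5 is 357° at the outset, about 330° at the top and 360° at the finish. Gas-phase electronic energy is meant, counted from the starting form, except where stated. The turn crosses a 15.9 kcal/mol barrier in electronic energy, with 14.5 kcal/mol in electronic energy for the reverse step. The barrier belongs to a single initial conformer. The same turn carries a barrier of 15.5 kcal/mol in free energy at 298 K, low modes after Grimme. The potential was built to copy ωB97M-V with def2-TZVPD. The second minimum sits 1.4 kcal/mol above the first in electronic energy; the free energy of the step at 298 K comes to 1.3 kcal/mol. Just one of the two paths over the top was computed.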